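Student: In the step `CO[C:7](/[CH:5]=[CH:1]\[CH:6]=[CH2:8])=[CH:3]/[CH:11]=[CH2:9]>>CO[C:7]1=[CH:5]/[CH:1]=[CH:6]\[CH2:8][CH2:9]/[CH:11]=[CH:3]\1`, what has to happen, and how high is the barrier?

Tutor: Let us begin with the bonds. The one bond that must be made is C8-C9, which joins the two methylene ends of the chain. No bond is marked as breaking outright, and the rest of the change is a shift along the chain. Four drawn double bonds, C8-C6, C1-C5, C7-C3 and C11-C9, drop to a single bond each. Three drawn single bonds, C6-C1, C5-C7 and C3-C11, rise to a double bond each. The product is an eight-membered ring. As for substituents, C7 carries the methoxy group, in the interior of the chain, while the two carbons that meet carry hydrogens alone. The step drawn here, read from left to right, is an 8 pi electrocyclic ring closure of an octatetraene. The barrier is counted from the lowest conformer of the tetraene; the reactant end of the computed path is a coiled form of the chain that lies above that conformer, so a height counted from that end is smaller and is not the barrier of the reaction.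

Now take the transition state, one question at a time. Is it a true saddle point? The optimised structure has a single imaginary frequency of 333i cm-1. How long is the new bond there? The calculation has C8-C9 at 2.30 Å at the transition state, and the ring has C8-C9 at 1.53 Å at the product end of the path.

Charges are IAO charges and bond orders are Wiberg bond orders in the IAO basis, at B3LYP-D3(BJ)/def2-SVP. How far has the new bond come? C8-C9 stands at 30% of its change in bond order at the transition state, with a bond order of 0.32 for C8-C9. Put in terms of the whole path, the saddle point is early.

What about the chain itself? Beside C8, the saddle point shows a bond order of 1.54 for C8-C6 at the transition state and a bond order of 1.33 for C6-C1. Beside C9 stand a bond order of 1.53 for C11-C9 and a bond order of 1.35 for C3-C11. Around the methoxy carbon we find a bond order of 1.28 for C5-C7 and a bond order of 1.42 for C7-C3.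

Does either end hand electrons to the other as they meet? One end has a charge of -0.25 e on C8 at the reactant end of the path, next to a charge of -0.24 e on C8 at the transition state. The other end has a charge of -0.29 e on C9 at the reactant end of the path, next to a charge of -0.27 e on C9 at the transition state.

That brings us to your second question: how high is the climb? Here the level is ωB97M-V/def2-TZVP//B3LYP-D3(BJ)/def2-SVP in the gas phase, energies are told in electronic energy and a barrier is measured from the reactant at its lowest located minimum, save where something else is named. Closing the ring costs a barrier of 18.2 kcal/mol in electronic energy above the reactant at its lowest located minimum at ωB97M-V/def2-TZVP//B3LYP-D3(BJ)/def2-SVP in the gas phase. And where does the step end? The calculation arrives at a reaction energy that comes to -15.8 kcal/mol in electronic energy between the reactant and the product, each at its lowest located minimum at ωB97M-V/def2-TZVP//B3LYP-D3(BJ)/def2-SVP in the gas phase.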